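Notes to self on the step `C[C:3](O)=[O:2].C=[C:9](C)[CH:6]=O>>C=[C:9](C)[C@:3](C)(O)[O:2][CH:6]=O`. What the forecaster could see: the two reactants `C[C:3](O)=[O:2]` and `C=[C:9](C)[CH:6]=O`, the single product `C=[C:9](C)[C@:3](C)(O)[O:2][CH:6]=O`, and which bonds change. What it could not see: any length, bond order, charge or energy from the calculation.

Reading the drawings myself. C3-C9 forms, O2-C6 forms, and C9-C6 breaks. C3-O2 drops to a single bond. The four reacting atoms are C3, O2, C6 and C9, and at the transition state they make a ring of four atoms. In the reactant C9 carries a methyl group, a terminal methylene group and the formyl carbon C6. In the product C9 sits on C3, and C6 hangs on O2.

Now the forecaster's line of thought. The forecaster reasoned that a four-membered exchange with no catalyst and no proton relay should cost a great deal. It reasoned that the bond to be broken joins two trigonal carbons and that conjugation between the alkene and the aldehyde should strengthen it. The forecaster thought that the acid's carbonyl carbon would be a poor electrophile, since the hydroxyl group was thought to donate into it. Some relief was expected from two sides. The forecaster argued that the formyl carbon should take up the lone pair of the oxygen readily. It also reasoned that a migrating alkenyl carbon could bridge with its pi system. On geometry, the forecaster pictured the formyl fragment as substantially detached from the vinylic carbon, with the breaking bond clearly stretched. It expected the oxygen to be engaging the formyl carbon while that contact would remain longer than an ester bond. The forecaster judged that both stretches should point to a central transition state.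

Bond orders (Wiberg, IAO basis) and IAO charges are ours, at B3LYP-D3(BJ)/def2-SVP on the geometries of the RGD1 data set. The saddle point and the energies are that set's own: electronic energies at B3LYP-D3/TZVP in the gas phase, each side as the set optimised it, each molecule on its own. The set assigned the saddle point to this reaction with a trained classifier, and it reports no path followed from it at a DFT level.

Geometry comes before the energies in these notes. For the bond that breaks, the optimised saddle point has C9-C6 measuring 1.91 Å at the transition state. On that distance: the forecast of 2.00 Å for C9-C6 came out 0.09 Å too long, which counts as a hit. The new carbon-oxygen contact appears with O2-C6 measuring 1.62 Å. The forecast of 1.75 Å for O2-C6 came out 0.13 Å too long, which counts as a hit. The remaining new bond shows up as C3-C9 measuring 2.10 Å.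

Next, the bond orders in that same picture. The ring holds a C9-C6 bond order of 0.49, an O2-C6 bond order of 0.60 and a C3-C9 bond order of 0.35. The carbonyl bond of the acid stands with a C3-O2 bond order of 1.18.

As shares of each bond's change: O2-C6 has made 53% of its change in bond order, and C9-C6 has made 53% of its change in bond order. O2-C6 and C9-C6 are about equally far along at the transition state. For the carbon-carbon bond that forms, C3-C9 has made 37% of its change in bond order at the transition state. Averaged, the three forming and breaking bonds have made 48% of their change in bond order on average. The same analysis yields a synchronicity of 0.88 at the transition state. As for where the saddle point lies between the two sides, the blind forecast that the transition state would be central holds: the saddle point is central.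

Energies to finish. Between reactants and product the calculation finds a -4.7 kcal/mol reaction energy. For the way back there is a reverse barrier of 71.2 kcal/mol above the product. In the forward direction the computed climb is a 66.5 kcal/mol barrier above the separate reactants. Regarding this height, the blind forecast of 85.0 kcal/mol for the barrier came out 18.5 kcal/mol too high.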